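What happens to the silyl group on this ring, and what barrier does the step have in each of two calculations?

Start with the groups around the reacting atoms, as drawn: `C[Si:7](C)(C)[C@@H:6]1[CH:1]=[CH:8][CH:5]=[C:9]1C1CC1>>C[Si:7](C)(C)[C@H:1]1[CH:6]=[C:9](C2CC2)[CH:5]=[CH:8]1`. The step drawn here, read from left to right, is a [1,5]-sigmatropic shift of a silyl group around a cyclopentadiene ring.

The reactant, `C[Si:7](C)(C)[C@@H:6]1[CH:1]=[CH:8][CH:5]=[C:9]1C1CC1`, is a cyclopentadiene with two substituents on neighbouring ring carbons. C6 is the one saturated carbon of the five-membered ring: it bears a hydrogen and the trimethylsilyl group, attached through Si7, and the three methyl groups stay on silicon throughout. On one side of C6 stands C9, which carries a cyclopropyl group and no hydrogen. On the other side stands C1, which bears a hydrogen. The ring runs C6, C1, C8, C5, C9 and back to C6, with C1-C8 and C5-C9 drawn as its double bonds. C8 and C5 each bear one hydrogen.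

The silyl group therefore passes from C6 to its neighbour C1, the neighbour that carries a hydrogen. Si7-C1 forms and Si7-C6 breaks. In the same step C1-C8 drops to a single bond, C5-C9 drops to a single bond, C8-C5 rises to a double bond and C6-C9 rises to a double bond. No ring bond breaks, and the cyclopropyl ring is untouched.

The product, `C[Si:7](C)(C)[C@@H:1]1[CH:8]=[CH:5][C:9](C2CC2)=[CH:6]1`, has C1 as its saturated ring carbon, bearing hydrogen and silicon. C6 keeps its hydrogen and is now a doubly bonded ring carbon, and it separates C1 from C9, which still carries the cyclopropyl group.

Electronic energies in the gas phase, barriers from the reactant at its lowest located minimum; both levels on geometries from B3LYP-D3(BJ)/def2-SVP. At M06-2X/def2-TZVP this step's barrier is 13.7 kcal/mol, at ωB97M-V/def2-TZVP 14.5 kcal/mol: a move by +0.8 kcal/mol. In its class, 212 steps computed alike, the same change comes to +1.0 kcal/mol in the median and to between +0.7 kcal/mol and +1.1 kcal/mol in eight of ten: this step lies inside that span. In eight of ten or more of these steps the class's median, added to the barrier at M06-2X/def2-TZVP, gave the barrier at ωB97M-V/def2-TZVP to within 0.3 kcal/mol: on a next step of the class computed alike allow for that much. Tried on this step: 14.7 kcal/mol expected, 14.5 kcal/mol found at ωB97M-V/def2-TZVP: off by 0.2 kcal/mol, inside the allowance.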